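`C[N+:6](=[CH2:8])[C-:1](C(F)(F)F)[C:2](C)=[O:4]`

A: Look at the ends first. C8 is a methylene end, doubly bonded to N6, which carries a methyl group and a formal plus charge. N6 is also bonded to C1, which carries a formal minus charge and a trifluoromethyl group. Next to C1 stands C2, with a methyl group and the carbonyl oxygen O4.

B: So O4 and C8 are the two atoms to watch. Write out the change.

A: The step as drawn: `C[N+:6](=[CH2:8])[C-:1](C(F)(F)F)[C:2](C)=[O:4]>>C[N:6]1[CH2:8][O:4][C:2](C)=[C:1]1C(F)(F)F`

B: And its class?

A: As drawn, from left to right, this step is a ring closure of an acyl azomethine ylide to a 4-oxazoline.

B: Which bonds change?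

A: C8-O4 forms. C1-C2 rises to a double bond, N6-C8 drops to a single bond, and C2-O4 drops to a single bond. The product holds a five-membered ring and carries no formal charges.

B: Where do the geometries come from?

A: The saddle point and the minima on both sides were optimised at B3LYP-D3(BJ)/def2-SVP in gas phase. Every other level is a single point on those geometries.

B: Then three things are open. How high is the barrier at the level of the geometry? How far does that number differ from one level to another? And what reaction energy belongs to each level?

A: What follows is electronic energy at B3LYP-D3(BJ)/def2-SVP in the gas phase, with each barrier counted from the reactant at its lowest located minimum, wherever nothing else is named. The step has a barrier that comes to 4.4 kcal/mol above the reactant at its lowest located minimum, in electronic energy at B3LYP-D3(BJ)/def2-SVP in the gas phase.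

B: What comes from B3LYP/def2-SVP?

A: That single point yields a barrier that comes to 4.5 kcal/mol above the reactant at its lowest located minimum, in electronic energy at B3LYP/def2-SVP//B3LYP-D3(BJ)/def2-SVP in the gas phase.

B: And B3LYP-D3(BJ)/def2-TZVP?

A: Here the step has a barrier that comes to 3.0 kcal/mol above the reactant at its lowest located minimum, in electronic energy at B3LYP-D3(BJ)/def2-TZVP//B3LYP-D3(BJ)/def2-SVP in the gas phase.

B: Now ωB97X-D/def2-SVP and ωB97X-D/6-311+G(d,p), in that order.

A: The first of these gives a barrier that comes to 3.2 kcal/mol above the reactant at its lowest located minimum, in electronic energy at ωB97X-D/def2-SVP//B3LYP-D3(BJ)/def2-SVP in the gas phase. The second gives a barrier that comes to 2.1 kcal/mol above the reactant at its lowest located minimum, in electronic energy at ωB97X-D/6-311+G(d,p)//B3LYP-D3(BJ)/def2-SVP in the gas phase.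

B: Which leaves M06-2X/6-31G(d).

A: That single point yields a barrier that comes to 5.2 kcal/mol above the reactant at its lowest located minimum, in electronic energy at M06-2X/6-31G(d)//B3LYP-D3(BJ)/def2-SVP in the gas phase.

B: Now the reaction energies, in the same order.

A: The step carries a -10.7 kcal/mol reaction energy between the reactant and the product, each at its lowest located minimum, in electronic energy at B3LYP-D3(BJ)/def2-SVP in the gas phase. Next comes a -11.5 kcal/mol reaction energy between the reactant and the product, each at its lowest located minimum, in electronic energy at B3LYP/def2-SVP//B3LYP-D3(BJ)/def2-SVP in the gas phase. Then comes a -10.9 kcal/mol reaction energy between the reactant and the product, each at its lowest located minimum, in electronic energy at B3LYP-D3(BJ)/def2-TZVP//B3LYP-D3(BJ)/def2-SVP in the gas phase. The list continues with a -16.4 kcal/mol reaction energy between the reactant and the product, each at its lowest located minimum, in electronic energy at ωB97X-D/def2-SVP//B3LYP-D3(BJ)/def2-SVP in the gas phase. After that stands a -15.9 kcal/mol reaction energy between the reactant and the product, each at its lowest located minimum, in electronic energy at ωB97X-D/6-311+G(d,p)//B3LYP-D3(BJ)/def2-SVP in the gas phase. The last entry is a -17.3 kcal/mol reaction energy between the reactant and the product, each at its lowest located minimum, in electronic energy at M06-2X/6-31G(d)//B3LYP-D3(BJ)/def2-SVP in the gas phase.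

B: Back to the barrier. Counted against the level of the geometry, what does each shift come to? Begin with the dispersion term.

A: At B3LYP-D3(BJ)/def2-SVP, in electronic energy, the D3(BJ) dispersion term moves the barrier, counted from the reactant at its lowest located minimum, by 0.1 kcal/mol: the two values count as about the same.

B: And the change of basis set on that geometry?

A: From B3LYP-D3(BJ)/def2-SVP to B3LYP-D3(BJ)/def2-TZVP//B3LYP-D3(BJ)/def2-SVP the barrier, counted from the reactant at its lowest located minimum, falls by 1.4 kcal/mol; both barriers are in electronic energy in the gas phase.

B: The next pair of levels?

A: From B3LYP-D3(BJ)/def2-SVP to ωB97X-D/def2-SVP//B3LYP-D3(BJ)/def2-SVP the barrier, counted from the reactant at its lowest located minimum, falls by 1.2 kcal/mol; both barriers are in electronic energy in the gas phase. From B3LYP-D3(BJ)/def2-SVP to ωB97X-D/6-311+G(d,p)//B3LYP-D3(BJ)/def2-SVP the barrier, counted from the reactant at its lowest located minimum, falls by 2.3 kcal/mol; both barriers are in electronic energy in the gas phase.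

B: And the last one?

A: From B3LYP-D3(BJ)/def2-SVP to M06-2X/6-31G(d)//B3LYP-D3(BJ)/def2-SVP the barrier, counted from the reactant at its lowest located minimum, moves by 0.8 kcal/mol: the two values count as about the same; both barriers are in electronic energy in the gas phase.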